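`COC(=O)[CH:5]=[N+:7]=[N-:9].CS[CH:3]=[CH2:6]`

Take the bonds at C5, C6, N9 and C3: which have to be made, and which have to be broken? Look at the reaction as drawn: `COC(=O)[CH:5]=[N+:7]=[N-:9].CS[CH:3]=[CH2:6]>>COC(=O)[C@H:5]1[N:7]=[N:9][C@@H:3](SC)[CH2:6]1`. The step drawn here, read from left to right, is a 1,3-dipolar cycloaddition of a diazo compound to an alkene.

Two bonds form, and you can name them straight away: C5-C6 and N9-C3. Does anything break outright? No: as drawn, no atom leaves and no link between two atoms is lost, and every atom of both molecules is still there on the right of the arrow. What you find instead is a change of bond order at two places. C5-N7 drops to a single bond, and C6-C3 drops to a single bond.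

Now look at what sits at these atoms. On the left you have methyl diazoacetate. Its C5 carries one hydrogen and the methyl ester group, and it is double-bonded to N7. N7 bears the formal positive charge, and the terminal N9 bears the formal negative charge. The partner is methyl vinyl sulfide. Its C6 is a methylene end with two hydrogens, and its C3 carries one hydrogen and the methylthio group through sulfur. Notice which ends meet: the carbon with the ester group goes to the methylene end, and the terminal nitrogen goes to the carbon with the sulfur on it.

What is new on the right? A five-membered ring of C5, N7, N9, C3 and C6, free of formal charges. C5 keeps the ester group, C3 keeps the methylthio group, and each is a stereocentre as drawn.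

Gas phase, electronic energies, barriers from the separated molecules; the geometries come from B3LYP-D3(BJ)/def2-SVP. At M06-2X/def2-TZVP this step's barrier is 21.3 kcal/mol, at ωB97M-V/def2-TZVP 19.3 kcal/mol: a move by -2.0 kcal/mol. The 633 steps of its class computed alike show -1.5 kcal/mol in the median for that change, eight of ten between -2.0 kcal/mol and -0.9 kcal/mol: this step lies at the lower edge of that span. What to allow for on a next step of this class computed alike: 0.6 kcal/mol around the barrier at M06-2X/def2-TZVP with the class's median added, as in eight of ten or more of these steps. Held against this step: the sum, 19.8 kcal/mol, lies 0.5 kcal/mol from the barrier at ωB97M-V/def2-TZVP, 19.3 kcal/mol: inside the allowance.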